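`[H]/[N:1]=[CH:4]\CN.C[CH:3](C)[CH3:5]`

How high is the barrier of this step, and what margin do I keep for a further step of its class?

Start with the ring of six reacting atoms at the saddle point, C4, H3, C3, C5, H5 and N1, in the reaction `[H]/[N:1]=[CH:4]\CN.C[CH:3](C)[CH3:5]>>C[C:3](C)=[CH2:5].NC[CH2:4][NH2:1]`. In this step a carbon-hydrogen bond forms, a hydrogen-nitrogen bond forms, two carbon-hydrogen bonds break, a carbon-carbon single bond becomes a double bond and a carbon-nitrogen double bond becomes a single bond; the steps of its class, steps that start from two molecules, taken from a public data set and computed anew, all share this pattern of bonds between the same elements. In the steps of one class the same bonds change and the same ones share an atom; the members have at most 9 non-hydrogen atoms.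

Now take the two molecules in turn. The molecule `[H]/[N:1]=[CH:4]\CN` is an imine: N1 and C4 share a double bond, N1 bears one hydrogen, and C4 bears one hydrogen and an aminomethyl group. The other molecule, `C[CH:3](C)[CH3:5]`, is isobutane. Its central carbon C3 bears H3 and two methyl groups beside C5, and C5 is a third methyl carbon, holding H5 and two further hydrogens.

C3-H3 breaks and H3-C4 forms. C5-H5 breaks and H5-N1 forms. C3-C5 rises to a double bond, and C4-N1 drops to a single bond. The products are isobutene, `[CH2:5]=[C:3](C)C`, with two methyl groups on C3 and C5 as a methylene end, and ethylenediamine, `NC[CH2:4][NH2:1]`, in which C4 is a methylene carbon bearing the former H3 and N1 is an amino nitrogen bearing the former H5.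

B3LYP-D3(BJ)/def2-SVP, gas phase, for energies, geometries and harmonic frequencies alike; in this class two molecules meet at the saddle point, and both barriers count from the separated molecules. To the electronic barrier is added the change in zero-point energy, the energy that a molecule's vibrations keep even at absolute zero. This step's barrier goes from 42.6 kcal/mol in electronic energy to 38.9 kcal/mol with zero-point energy: by -3.7 kcal/mol. Four in five of 43 counted steps of the class show a correction from -3.8 kcal/mol to -2.5 kcal/mol, median -3.1 kcal/mol; this step's correction lies inside that range. To estimate a further step of this class, take 3.1 kcal/mol off its electronic barrier and expect to be within 0.7 kcal/mol, as for at least four in five counted steps. For this step the median correction gives 39.5 kcal/mol, the computed barrier 38.9 kcal/mol: a gap of 0.6 kcal/mol, inside the margin. B3LYP-D3(BJ)/def2-SVP puts this step's electronic barrier too low: on the same geometries ωB97M-V/def2-TZVP gives 52.2 kcal/mol.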